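In the step `C[N+:4](C)([O-:2])[CH2:3][CH:8]1CCCC1>>C[N:4](C)[OH:2].C1CC[C:8](=[CH2:3])C1`, which bonds change, and how high is the barrier?

The reactant `C[N+:4](C)([O-:2])[CH2:3][CH:8]1CCCC1` is an amine oxide. Its nitrogen, N4, bears a positive formal charge and four substituents: two methyl groups, the oxygen O2 with a negative formal charge, and the methylene carbon C3. C3 in turn is joined to C8. C8 is a ring carbon with one hydrogen, H8, and two ring neighbours. The ring itself is saturated and counts five carbon atoms. So the negatively charged oxygen and a carbon-bound hydrogen lie on one chain: going from O2 through N4 and C3 to C8 and on to H8 takes four bonds. The two methyl groups and the remaining ring carbons keep their bonds on both sides of the arrow.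

The products show what has to happen. One is the hydroxylamine `C[N:4](C)[OH:2]`, in which O2 carries the former H8 and N4 carries the two methyl groups and O2. The other is the alkene `[CH2:3]=[C:8]1CCCC1`, in which the ring is intact and C3 is a terminal methylene on C8. Neither product bears a formal charge. One new bond forms, from oxygen to hydrogen, and two break, one from carbon to hydrogen and one from carbon to nitrogen, while the carbon-carbon bond between the methylene and the ring rises to a double bond. The nitrogen-oxygen bond is single as drawn on both sides. Counting electron pairs as drawn, a lone pair of O2 goes to H8, the pair of the carbon-hydrogen bond on C8 ends up between C8 and C3, and the pair of the bond from C3 to nitrogen stays on N4 as a lone pair. The step is an elimination across C8 and C3, and one molecule gives two.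

Each number in a solvent rests on single points at the gas-phase geometries, in electronic energy at B3LYP-D3(BJ)/def2-SVP, and is set against the gas phase; the barrier is counted from the minimum at the reactant end of the path; up to 0.5 kcal/mol counts as about the same. The calculation gives this elimination a barrier of 19.0 kcal/mol in the gas phase. For acetonitrile, the conductor-like model raises the barrier by 6.1 kcal/mol; SMD raises it by 4.7 kcal/mol. For toluene, the conductor-like model raises the barrier by 3.3 kcal/mol; SMD raises it by 2.0 kcal/mol. Of the two solvents in the conductor-like model, acetonitrile gives the higher barrier, by 2.8 kcal/mol. Charges are IAO charges. The named atoms are O2 and N4 of the amine oxide group, the methylene carbon C3, the ring carbon C8 and the hydrogen H8 on it, and at them H8-O2 forms, H8-C8 and C3-N4 break, and C8-C3 rises to a double bond. At the transition state the named atoms bear 0.21 e less charge, signs aside, than at the reactant end of the path. Of every 100 steps computed alike whose named atoms bear over 0.10 e less charge, signs aside, at the transition state, acetonitrile in the conductor-like model lowers the barrier in 31, leaves it about the same in 35 and raises it in 34: this step is one of the 34 with the higher barrier; in SMD acetonitrile raises this step's barrier. For steps of this kind the more reliable ωB97M-V/def2-TZVP puts the gas-phase barrier about 9 kcal/mol higher than B3LYP-D3(BJ)/def2-SVP does, which would make it about 28 kcal/mol for this step.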